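`[H]/[N:3]=[C:8](\C)N.N/[CH:9]=[CH:7]\O`

Student: When these two molecules join into a small ring, where on the path does the top of the hill lie, and how do the two new bonds look on the way down?

Tutor: Start with the ring itself. At the transition state the reacting atoms N3, C8, C9 and C7 form a ring of four atoms. One molecule, `[H]/[N:3]=[C:8](\C)N`, brings N3 and C8, which are drawn with a double bond between them; C8 also carries a methyl group and an amino group. The other molecule, `N/[CH:9]=[CH:7]\O`, brings C9 and C7, again drawn with a double bond; C9 carries an amino group and C7 a hydroxyl group. The product is `C[C@@:8]1(N)[NH:3][C@@H:7](O)[C@H:9]1N`, a saturated ring of three carbons and one nitrogen.

Now list the changes. C8-C9 forms and N3-C7 forms. C7-C9 drops to a single bond, and C8-N3 drops to a single bond as well. Four changes in one small ring leave several things open. How high is the hill? Where on the path does its top lie? Do the bonds change in one go or in separate phases? And how long are the two new bonds at given places along the way?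

Two conventions come before any figure. On the energies: energies are given in electronic energy at B3LYP-D3(BJ)/def2-SVP in the gas phase, unless something else is named, and a barrier is counted from the complex of the two partners. On the bonding, the bond orders are of Wiberg's kind, in the IAO basis and the charges are IAO charges.

Take the shape of the path to begin with: along the path the bonds change in one stage. As for the top of the hill, the transition state lies at 30% of the stretch of the path in which the bonds change, and judged by how far the bond changes have come, the transition state is early. For its height, the calculation finds a barrier in electronic energy above the complex of the two partners at B3LYP-D3(BJ)/def2-SVP in the gas phase that comes to 56.9 kcal/mol. On the same geometries, the second method returns a barrier in electronic energy above the complex of the two partners at ωB97M-V/def2-TZVP//B3LYP-D3(BJ)/def2-SVP in the gas phase that comes to 60.1 kcal/mol.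

Now walk on past the top and look at the two contacts that close the ring, one between two carbons and one between nitrogen and carbon. At the middle of the stretch the ring looks like this: 50% into the stretch of the path in which the bonds change, the electronic energy at B3LYP-D3(BJ)/def2-SVP in the gas phase stands at 47.6 kcal/mol above the complex of the two partners; C8-C9 is 2.15 Å long (bond order 0.56), N3-C7 is 1.76 Å long (0.74).

What remains to look at is the product end. Keep your eye on the same two distances and their bond orders, and on the energy that is still left above the starting complex. Close to the end of the stretch, 94% into that stretch the energy stands at 15.8 kcal/mol; C8-C9 is 1.79 Å long (bond order 0.85), N3-C7 is 1.50 Å long (0.94).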